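`C[Si](C)(C)[C:7]1=[CH:8][C:9](=O)[C@@H:5]1F`

The reactant is drawn as a four-membered ring of C5, C7, C8 and C9. C7 carries the trimethylsilyl group and is doubly bonded to C8, which bears a hydrogen. C9 is the carbonyl carbon. C5, the stereocentre, carries a fluorine and a hydrogen and is bonded to both C9 and C7. Fluorine and the silyl group therefore stand on two neighbouring ring atoms.

The step as drawn is `C[Si](C)(C)[C:7]1=[CH:8][C:9](=O)[C@@H:5]1F>>C[Si](C)(C)/[C:7]([CH:8]=[C:9]=O)=[CH:5]/F`.

C9-C5 breaks and the ring opens. C9-C8 rises to a double bond, C7-C5 rises to a double bond, and C8-C7 drops to a single bond. The fluorine ends up on a carbon of the new alkene, and the silyl group on the other.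

As drawn, from left to right, this step is an electrocyclic ring opening of a cyclobutenone to a vinylketene.

The saddle point and the minima on both sides of this step were optimised at B3LYP-D3(BJ)/def2-SVP, and every other level used here is a single point on those geometries. What is open? How high does the saddle point stand above the ring, how far does that number differ from level to level, and what energy separates the two sides?

The level is B3LYP-D3(BJ)/def2-SVP in the gas phase and the energies are given in electronic energy, unless something else is named; a barrier is counted from the reactant at its lowest located minimum.

How high is the saddle point, then? The calculation puts the opening of the ring at a barrier of 35.8 kcal/mol in electronic energy above the reactant at its lowest located minimum at B3LYP-D3(BJ)/def2-SVP in the gas phase. The first single point yields a barrier of 36.7 kcal/mol in electronic energy above the reactant at its lowest located minimum at B3LYP-D3(BJ)/6-31G(d)//B3LYP-D3(BJ)/def2-SVP in the gas phase. The same ring opening carries a barrier of 36.4 kcal/mol in electronic energy above the reactant at its lowest located minimum at B3LYP/def2-SVP//B3LYP-D3(BJ)/def2-SVP in the gas phase. Next stands a barrier of 37.2 kcal/mol in electronic energy above the reactant at its lowest located minimum at B3LYP/6-31G(d)//B3LYP-D3(BJ)/def2-SVP in the gas phase. The last two single points begin with a barrier of 39.4 kcal/mol in electronic energy above the reactant at its lowest located minimum at M06-2X/6-31G(d)//B3LYP-D3(BJ)/def2-SVP in the gas phase. The series closes with a barrier of 38.0 kcal/mol in electronic energy above the reactant at its lowest located minimum at M06-2X/def2-TZVP//B3LYP-D3(BJ)/def2-SVP in the gas phase.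

What energy separates the vinylketene from the cyclobutenone? The opening of the ring comes with a reaction energy in electronic energy between the separate, relaxed molecules of the two sides at B3LYP-D3(BJ)/def2-SVP in the gas phase that comes to -7.6 kcal/mol. The single points follow in the same order, beginning with a reaction energy in electronic energy between the separate, relaxed molecules of the two sides at B3LYP-D3(BJ)/6-31G(d)//B3LYP-D3(BJ)/def2-SVP in the gas phase that comes to -5.6 kcal/mol. Next comes a reaction energy in electronic energy between the separate, relaxed molecules of the two sides at B3LYP/def2-SVP//B3LYP-D3(BJ)/def2-SVP in the gas phase that comes to -5.8 kcal/mol, and then a reaction energy in electronic energy between the separate, relaxed molecules of the two sides at B3LYP/6-31G(d)//B3LYP-D3(BJ)/def2-SVP in the gas phase that comes to -3.9 kcal/mol. The last pair consists of a reaction energy in electronic energy between the separate, relaxed molecules of the two sides at M06-2X/6-31G(d)//B3LYP-D3(BJ)/def2-SVP in the gas phase that comes to -5.0 kcal/mol and a reaction energy in electronic energy between the separate, relaxed molecules of the two sides at M06-2X/def2-TZVP//B3LYP-D3(BJ)/def2-SVP in the gas phase that comes to -7.4 kcal/mol.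

How large is each shift of the barrier against the level of the geometry? The levels keep their order here too.

In electronic energy in the gas phase, the change from B3LYP-D3(BJ)/def2-SVP to B3LYP-D3(BJ)/6-31G(d)//B3LYP-D3(BJ)/def2-SVP moves the barrier, counted from the reactant at its lowest located minimum, by 0.8 kcal/mol, which counts as about the same. For the dispersion term, at B3LYP-D3(BJ)/def2-SVP, in electronic energy, the D3(BJ) dispersion term moves the barrier, counted from the reactant at its lowest located minimum, by 0.6 kcal/mol, which counts as about the same. Next, in electronic energy in the gas phase, the change from B3LYP-D3(BJ)/def2-SVP to B3LYP/6-31G(d)//B3LYP-D3(BJ)/def2-SVP raises the barrier, counted from the reactant at its lowest located minimum, by 1.4 kcal/mol. Then, in electronic energy in the gas phase, the change from B3LYP-D3(BJ)/def2-SVP to M06-2X/6-31G(d)//B3LYP-D3(BJ)/def2-SVP raises the barrier, counted from the reactant at its lowest located minimum, by 3.6 kcal/mol. Finally, in electronic energy in the gas phase, the change from B3LYP-D3(BJ)/def2-SVP to M06-2X/def2-TZVP//B3LYP-D3(BJ)/def2-SVP raises the barrier, counted from the reactant at its lowest located minimum, by 2.2 kcal/mol.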